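Reading the groups at the reacting atoms off `COC(=O)[C:3]#[N+:9][N-:7]C.CCC[C:6]#[N:4]>>CCC[c:6]1[n:7](C)[n:9][c:3](C(=O)OC)[n:4]1`: a methyl ester group sits on C3, a methyl group on N7, a propyl chain on C6. The step drawn here, read from left to right, is a 1,3-dipolar cycloaddition of a nitrile imine to a nitrile. The nitrile imine `C[N-:7][N+:9]#[C:3]C(=O)OC` is a chain of three atoms, C3, N9 and N7: C3 is joined to N9 by a triple bond, N9 carries a formal plus charge, and N7, joined to N9 by a single bond, carries a formal minus charge. The nitrile `CCC[C:6]#[N:4]` is butanenitrile, with a triple bond between C6 and N4 and no formal charges. The product `CCC[c:6]1[n:4][c:3](C(=O)OC)[n:9][n:7]1C` is a neutral triazole, a five-membered ring of three nitrogens and two carbons, running N7, N9, C3, N4, C6 and back to N7. N4 and N9 carry no substituent in it. Two bonds are new on the product side, C3-N4 and N7-C6, and no bond is gone as drawn. C3-N9 and N4-C6, triple on the left, are each drawn double in the ring.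

By reaction energy is meant the difference between the separate, relaxed molecules of the two sides; both levels are run on one set of geometries, from B3LYP-D3(BJ)/def2-SVP; electronic energies in the gas phase are used throughout. From B3LYP-D3(BJ)/def2-SVP to B3LYP-D3(BJ)/def2-TZVP this step's reaction energy goes from -81.2 kcal/mol to -71.8 kcal/mol: a shift of +9.4 kcal/mol. In this class, with 63 steps counted, the same change of level shifts the reaction energy by +9.2 kcal/mol in the median, by +8.1 kcal/mol to +10.5 kcal/mol in eight of ten; among those counted, this step lies inside that span. On a further step of the class, its reaction energy at B3LYP-D3(BJ)/def2-SVP plus 9.2 kcal/mol stands for the one at B3LYP-D3(BJ)/def2-TZVP, give or take 1.3 kcal/mol, that span's farthest reach from its median; the margin tells how well the one level can stand in for the other in this class, not how accurate either is. For this step the rule yields -81.2 kcal/mol plus 9.2 kcal/mol, that is -72.0 kcal/mol, against -71.8 kcal/mol at B3LYP-D3(BJ)/def2-TZVP, 0.2 kcal/mol away, inside the margin.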